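Which groups sit on or next to the reacting atoms, as drawn? The step is `CC(C)(C1CC1)[C:5]#[CH:8].C1CO[BH:9]O1>>CC(C)(C1CC1)/[CH:5]=[CH:8]/[B:9]1OCCO1`.

As drawn, from left to right, this step is a hydroboration of an alkyne by a free monomeric borane, boron and hydrogen adding to one side over four centres.

What is the alkyne? Its end carbon C8 bears one hydrogen beside its triple bond to C5. C5 carries no hydrogen, and its remaining bond goes to a carbon that holds two methyl groups and a cyclopropyl ring. That ring has three carbons.

What is the borane? B9 carries H9 and two ring oxygens. The ring has five members: boron, two oxygens and two methylene carbons.

Which bonds are new on the product side, and which is gone? C8-B9 forms at the end carbon of the alkyne. C5-H9 forms at the inner carbon, the one joined to the carbon with the methyl groups. B9-H9 breaks: H9 passes from B9 to C5.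

What is the product? It is an alkene: C8-C5, triple in the alkyne, is double here. C8 bears its hydrogen and the boron ring, and C5 bears the former H9 and the carbon with the two methyl groups and the cyclopropyl ring. B9 is bonded to C8 and the two ring oxygens, and it carries no hydrogen. The boron ring and that substituted carbon stand trans across C8-C5.

One set of geometries, optimised at B3LYP-D3(BJ)/def2-SVP, serves both levels; the comparison is of electronic energies in the gas phase; a reaction energy is the difference between the separate, relaxed molecules of the two sides.

At B3LYP-D3(BJ)/def2-SVP this step's reaction energy is -51.8 kcal/mol; at ωB97M-V/def2-TZVP it is -48.1 kcal/mol: a shift of +3.7 kcal/mol.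

For this class (155 counted steps), shifts run from +2.9 kcal/mol to +4.3 kcal/mol in eight cases of ten, with a median of +3.7 kcal/mol; among those counted, this step lies inside that span.

Given a further step of the class, the reaction energy at ωB97M-V/def2-TZVP is estimated as the one at B3LYP-D3(BJ)/def2-SVP plus 3.7 kcal/mol, give or take 0.8 kcal/mol, that span's farthest reach from its median; it is the shift's spread that the margin measures: how near either level comes to the true value is another matter.

Worked on this step, -51.8 kcal/mol plus 3.7 kcal/mol makes -48.1 kcal/mol: the value at ωB97M-V/def2-TZVP, to the tenth; the rule aside, 3.7 kcal/mol separates the value at B3LYP-D3(BJ)/def2-SVP from the value at ωB97M-V/def2-TZVP.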